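In `C[N-:9][N+:8]#[C:3]C(F)(F)F` a trifluoromethyl group sits on C3 and a methyl group on N9, the two ends of a chain of three atoms with N8 in the middle. In `N#C[C:6](C#N)=[CH2:7]` both cyano groups sit on C6, while C7 is a methylene end that carries two hydrogens. The reaction as drawn is `C[N-:9][N+:8]#[C:3]C(F)(F)F.N#C[C:6](C#N)=[CH2:7]>>C[N:9]1[N:8]=[C:3](C(F)(F)F)[C:6](C#N)(C#N)[CH2:7]1`. The step drawn here, read from left to right, is a 1,3-dipolar cycloaddition of a nitrile imine to an alkene.

Each end of the chain meets one end of the alkene. C3 bonds to C6 and N9 bonds to C7, so two bonds form, and the carbon that carries the trifluoromethyl group becomes joined to the carbon that carries the cyano groups. The nitrile imine is drawn with a negative charge on N9, a positive charge on N8 and a triple bond between N8 and C3. C3-N8 drops to a double bond. C6-C7 drops to a single bond. N9-N8 is drawn as a single bond on both sides of the arrow. The cyano triple bonds and the carbon-fluorine bonds are drawn alike on both sides. At the transition state the reacting atoms form a ring of five atoms.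

The product `C[N:9]1[CH2:7][C:6](C#N)(C#N)[C:3](C(F)(F)F)=[N:8]1` is drawn with no formal charges and holds a new five-membered ring, closed by C3-C6 and N9-C7. N9 now bears three single bonds, to the methyl group, N8 and C7, and C6 is bonded to four carbons. Gas phase, electronic energies, barriers from the complex of the two partners; the geometries come from B3LYP-D3(BJ)/def2-SVP. The barriers here count from the complex to which the two molecules first bind: at B3LYP-D3(BJ)/def2-SVP it lies 6.4 kcal/mol below them, and from them the barrier would read -1.3 kcal/mol, a negative number. One caution: in a basis of this size each partner borrows the other's basis functions once the two are close, which lowers the complex and the transition state by a few kcal/mol against the separated molecules (basis-set superposition). This step's barrier is 5.1 kcal/mol at B3LYP-D3(BJ)/def2-SVP and 7.4 kcal/mol at ωB97M-V/def2-TZVP: it moves by +2.3 kcal/mol. In its class, 285 steps computed alike, the same change comes to +1.8 kcal/mol in the median and to between +0.5 kcal/mol and +3.1 kcal/mol in eight of ten: this step lies inside that span. For a next step of this class computed alike: add the class's median to the barrier at B3LYP-D3(BJ)/def2-SVP and allow for 1.3 kcal/mol: in eight of ten or more of these steps the sum lay that near the barrier at ωB97M-V/def2-TZVP. For this step the sum is 6.9 kcal/mol and the barrier at ωB97M-V/def2-TZVP 7.4 kcal/mol: 0.5 kcal/mol apart, within the allowance; with nothing added the two barriers lie 2.3 kcal/mol apart; this step is one of the 285 steps counted.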